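How far along its path does the saddle point of this reaction lie, and does it go with other steps of its kind?

Let us start with the drawing, and with what sits on or next to the reacting atoms: `[BH3-:6][NH3+:8].C[C:1](CC(F)(F)F)=[O:3]>>[BH2:6][NH2:8].C[C@H:1](CC(F)(F)F)[OH:3]`.

On the left stand two molecules. One is the amine borane `[BH3-:6][NH3+:8]`. Its boron, B6, is joined to its nitrogen, N8, and each of these two atoms carries three hydrogens. The drawing puts a formal negative charge on B6 and a formal positive charge on N8. Of the six hydrogens, two move, and we name them after the atoms they start on: H6 on B6 and H8 on N8. Beside H6, then, B6 bears two other hydrogens, and beside H8, N8 bears two other hydrogens. This partner has no carbon group at either reacting atom.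

The other molecule is the ketone `C[C:1](=[O:3])CC(F)(F)F`. Its carbonyl carbon, C1, is double-bonded to O3 and bears two carbon groups. One is a methyl group. The other is a methylene group, and that methylene carbon carries the trifluoromethyl group. The three fluorines therefore stand on the carbon beyond the neighbour of C1, and none of them sits on C1 itself. O3 is bonded to C1 alone.

As drawn, from left to right, this step is a transfer of two hydrogens from an amine borane to a carbonyl group.

Now read across the arrow, label by label. On the boron side, B6-H6 breaks, and H6-C1 forms on the ketone. On the nitrogen side, H8-N8 breaks, and H8-O3 forms on the ketone. Two bonds form and two break in the same step: H6 ends on carbon and H8 ends on oxygen. C1-O3 drops to a single bond.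

The right side holds the two products. One is the alcohol `C[C@@H:1]([OH:3])CC(F)(F)F`, in which C1 now bears four different groups: the methyl group, the methylene group with its trifluoromethyl group, the former H6 and the oxygen O3, which carries the former H8. The drawing gives C1 a defined configuration. The other product is `[BH2:6][NH2:8]`, in which B6 and N8 each carry two hydrogens and neither atom has a formal charge. B6-N8 is drawn as a single bond on both sides of the arrow.

How far a bond has come means the share that it has made of its change in Wiberg bond order between the path's two ends; energies are electronic, at B3LYP-D3(BJ)/def2-SVP, in the gas phase, counted from the complex of the two partners. 12.0 kcal/mol is the barrier, -15.9 kcal/mol the reaction energy. The saddle point has H8-O3 at 1.36 Å (bond order 0.29), H6-C1 at 1.38 Å (bond order 0.42), H8-N8 at 1.15 Å (bond order 0.60) and B6-H6 at 1.37 Å (bond order 0.51). The 97 steps of its class, computed alike, have a median of 38% for how far the four forming and breaking bonds have come at the saddle point, and eight of ten lie between 35% and 41%; here it is 39% on the mean: this step lies inside that span. Up to a reaction energy of -15.3 kcal/mol, their median, these steps make up the more downhill half, with saddle points at a median of 38%; the other half at 39%: in this class the two halves do not part clearly; this step is of the more downhill half. Over 87 classes computed alike the classes' saddle points lie at a median of 27% in the most downhill third of the classes, by their median reaction energies (-107.9 kcal/mol to -31.5 kcal/mol), of 39% in the middle third and of 51% in the third at the uphill end (-9.5 kcal/mol to +39.7 kcal/mol); this step's class, at -15.3 kcal/mol, stands in the middle third; for related steps textbooks know this direction, the more downhill the earlier the saddle point, as the Hammond postulate.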